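`C[C:6](C)([CH:9]=O)[CH2:8][OH:3]`

Bonds first: C9-O3 forms, while C6-C9 breaks and C8-O3 breaks. C6-C8 rises to a double bond. That is the whole step, written out as `C[C:6](C)([CH:9]=O)[CH2:8][OH:3]>>C[C:6](C)=[CH2:8].O=[CH:9][OH:3]`.

Reading the structure `C[C:6](C)([CH:9]=O)[CH2:8][OH:3]`: C6 is the quaternary carbon. It carries two methyl groups, the aldehyde carbon C9 and the methylene carbon C8, and C8 carries the hydroxyl oxygen O3. The hydroxyl group moves over to the aldehyde carbon and both leave as `O=[CH:9][OH:3]`; what stays is the alkene `[CH2:8]=[C:6](C)C`. At the saddle point the reacting atoms O3, C8, C6 and C9 form a ring of four atoms.

Note to self on how the energies were obtained. The saddle point and the minima on both sides of it were optimised at one level, named in the next sentence, and every other level is a single point on those geometries. Convention for everything below: the level is B3LYP-D3(BJ)/def2-SVP in the gas phase and the energies are given in electronic energy, unless something else is named; a barrier is counted from the minimum at the reactant end of the path.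

Questions to keep in view. How high is the barrier for this four-membered saddle point? What does each of the other levels make of it? How does the reaction energy come out at each?

Barriers, one level after another: on the geometries optimised at B3LYP-D3(BJ)/def2-SVP, the saddle point's and those of the minima on both sides, the barrier in electronic energy above the minimum at the reactant end of the path in the gas phase comes to 58.9 kcal/mol at B3LYP-D3(BJ)/def2-SVP, 58.6 kcal/mol at B3LYP/def2-SVP, 64.5 kcal/mol at M06-2X/def2-TZVP and 62.2 kcal/mol at ωB97M-V/def2-TZVP.

Now the reaction energies, same order of levels. The geometry's own level yields a reaction energy in electronic energy between the minima at the two ends of the path at B3LYP-D3(BJ)/def2-SVP in the gas phase that comes to -3.1 kcal/mol. With the dispersion term taken out I get a reaction energy in electronic energy between the minima at the two ends of the path at B3LYP/def2-SVP//B3LYP-D3(BJ)/def2-SVP in the gas phase that comes to -4.9 kcal/mol. Next stands a reaction energy in electronic energy between the minima at the two ends of the path at M06-2X/def2-TZVP//B3LYP-D3(BJ)/def2-SVP in the gas phase that comes to -1.3 kcal/mol. The remaining level has a reaction energy in electronic energy between the minima at the two ends of the path at ωB97M-V/def2-TZVP//B3LYP-D3(BJ)/def2-SVP in the gas phase that comes to -1.6 kcal/mol.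

Then the shifts of the barrier against the geometry's own level. On the dispersion term, at B3LYP-D3(BJ)/def2-SVP, in electronic energy, the D3(BJ) dispersion term moves the barrier, counted from the minimum at the reactant end of the path, by 0.3 kcal/mol, which counts as about the same. For the next level in the row, going from B3LYP-D3(BJ)/def2-SVP to M06-2X/def2-TZVP//B3LYP-D3(BJ)/def2-SVP, in electronic energy in the gas phase, raises the barrier, counted from the minimum at the reactant end of the path, by 5.5 kcal/mol. And for the remaining one, going from B3LYP-D3(BJ)/def2-SVP to ωB97M-V/def2-TZVP//B3LYP-D3(BJ)/def2-SVP, in electronic energy in the gas phase, raises the barrier, counted from the minimum at the reactant end of the path, by 3.3 kcal/mol.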